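Each carbon that reacts in `C[CH:6]=[N+:5]=[N-:2].COC(OC)/[CH:3]=[CH:1]/C>>COC(OC)[C@@H:3]1[C@@H:6](C)[N:5]=[N:2][C@H:1]1C` carries one substituent. C6 of the diazo partner bears a methyl group, C1 of the alkene bears a methyl group, and C3 of the alkene bears a dimethoxymethyl group, whose two oxygens stand one carbon away from C3. N2 sits at the end of the diazo chain, bonded only to N5; as drawn, N5 has the formal positive charge and N2 the formal negative charge. Two bonds form, C6-C3 and N2-C1. C3-C1 drops to a single bond, and C6-N5 drops to a single bond. The product `COC(OC)[C@H]1[C@H](C)N=N[C@@H]1C` is a five-membered ring with a nitrogen-nitrogen double bond.

The step drawn here, read from left to right, is a 1,3-dipolar cycloaddition of a diazo compound to an alkene.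

The forecaster reasoned that the alkene had no strong activating group. It judged the dimethoxymethyl group to be a mild acceptor at best and the methyl group a mild donor. The forecaster concluded that the frontier-orbital gap with the diazo compound would be not especially small. A further cost was expected because both new bonds would form at substituted carbons. The forecaster expected the step to release energy because two new single bonds would take the place of two pi bonds. It reasoned that the retained nitrogen-nitrogen double bond would keep the release from being extreme.

A number for the climb needs a convention: energies are given in electronic energy at ωB97M-V/def2-TZVP//B3LYP-D3(BJ)/def2-SVP in the gas phase and a barrier is counted from the separated molecules, unless something else is named. The calculation arrives at a barrier that comes to 12.0 kcal/mol above the separated molecules, in electronic energy at ωB97M-V/def2-TZVP//B3LYP-D3(BJ)/def2-SVP in the gas phase. The blind forecast of 19.0 kcal/mol for the barrier in electronic energy above the separated molecules at ωB97M-V/def2-TZVP//B3LYP-D3(BJ)/def2-SVP in the gas phase came out 7.0 kcal/mol too high.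

Where does the count begin? The partners also form a complex, a minimum at the reactant end of the path, and that minimum is a starting point of its own. The same saddle point then carries a barrier that comes to 16.9 kcal/mol above the complex of the two partners, in electronic energy at ωB97M-V/def2-TZVP//B3LYP-D3(BJ)/def2-SVP in the gas phase. Counted from the complex of the two partners the barrier in electronic energy at B3LYP-D3(BJ)/def2-SVP in the gas phase is 7.1 kcal/mol higher than counted from the separated molecules. The depth of the complex is no sharp number here: in a double-zeta basis close partners borrow each other's basis functions, and that lowers both the complex and the transition state by a few kcal/mol against the separated molecules.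

The geometries can stay fixed while the level of the energy changes. The barrier in electronic energy above the separated molecules in the gas phase, always with the saddle point and the minima on both sides as optimised at B3LYP-D3(BJ)/def2-SVP, comes to 7.8 kcal/mol at B3LYP-D3(BJ)/def2-SVP, 6.8 kcal/mol at B3LYP-D3(BJ)/6-31G(d), 10.8 kcal/mol at M06-2X/6-311+G(d,p), 10.2 kcal/mol at PBE0-D3(BJ)/def2-TZVP and 12.0 kcal/mol at ωB97M-V/def2-TZVP. Each entry can also be set beside the level that produced the geometries. Set against B3LYP-D3(BJ)/def2-SVP, B3LYP-D3(BJ)/6-31G(d)//B3LYP-D3(BJ)/def2-SVP moves the barrier, counted from the separated molecules, by 1.0 kcal/mol: the two values count as about the same; both barriers are in electronic energy in the gas phase. Set against B3LYP-D3(BJ)/def2-SVP, M06-2X/6-311+G(d,p)//B3LYP-D3(BJ)/def2-SVP raises the barrier, counted from the separated molecules, by 3.0 kcal/mol; both barriers are in electronic energy in the gas phase. Set against B3LYP-D3(BJ)/def2-SVP, PBE0-D3(BJ)/def2-TZVP//B3LYP-D3(BJ)/def2-SVP raises the barrier, counted from the separated molecules, by 2.4 kcal/mol; both barriers are in electronic energy in the gas phase.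

One further set of shifts remains. At B3LYP-D3(BJ)/def2-SVP, in electronic energy, a conductor-like polarizable continuum model of acetonitrile in place of the gas phase raises the barrier, counted from the separated molecules, by 1.6 kcal/mol. At B3LYP-D3(BJ)/def2-SVP, in electronic energy, the SMD (solvation model based on density) continuum model of acetonitrile in place of the gas phase raises the barrier, counted from the separated molecules, by 1.4 kcal/mol. At B3LYP-D3(BJ)/def2-SVP, in electronic energy, a conductor-like polarizable continuum model of toluene in place of the gas phase moves the barrier, counted from the separated molecules, by 0.9 kcal/mol: the two values count as about the same.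

What remains is where the step leads. The step has a reaction energy that comes to -45.0 kcal/mol between the separate, relaxed molecules of the two sides, in electronic energy at ωB97M-V/def2-TZVP//B3LYP-D3(BJ)/def2-SVP in the gas phase. The blind forecast of -36.0 kcal/mol for the reaction energy in electronic energy between the separate, relaxed molecules of the two sides at ωB97M-V/def2-TZVP//B3LYP-D3(BJ)/def2-SVP in the gas phase came out 9.0 kcal/mol too high. The path shows a reaction energy that comes to -40.2 kcal/mol between the minima at the two ends of the path, in electronic energy at ωB97M-V/def2-TZVP//B3LYP-D3(BJ)/def2-SVP in the gas phase. The path also shows a reaction energy that comes to -32.5 kcal/mol between the minima at the two ends of the path, in electronic energy at B3LYP-D3(BJ)/def2-SVP in the gas phase.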